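`C[S:4][O:6][C@H:8](C1CCC1)[C:1]#[CH:5]`

The reactant places a sulfur atom, S4, between a methyl group and O6. O6 is joined to C8, a stereocentre that bears one hydrogen, a four-membered carbon ring and the alkyne carbon C1; the triple bond runs from C1 to C5, which carries the terminal hydrogen. The reaction as drawn is `C[S:4][O:6][C@H:8](C1CCC1)[C:1]#[CH:5]>>C[S@:4]([CH:5]=[C:1]=[CH:8]C1CCC1)=[O:6]`. The step drawn here, read from left to right, is a [2,3]-sigmatropic rearrangement of a propargylic sulfenate to an allenyl sulfoxide.

Reading across the arrow, C5-S4 forms and C8-O6 breaks. C1-C8 rises to a double bond, and so does O6-S4. C5-C1 is triple on the left and double on the right. The sulfur of the product carries the methyl group, O6 and C5, and the three carbons C5, C1 and C8 make up the allene, which ends at the four-membered ring. At the transition state the reacting atoms form a ring of five atoms.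

How high is that saddle point above the reactant? How far does the number move when the energy is taken at another level on the same geometries? And where does the step end, relative to its start?

Throughout, here the level is ωB97M-V/def2-TZVP//B3LYP-D3(BJ)/def2-SVP in the gas phase, energies are told in electronic energy and a barrier is measured from the reactant at its lowest located minimum, save where something else is named. The step carries a 23.4 kcal/mol barrier above the reactant at its lowest located minimum, in electronic energy at ωB97M-V/def2-TZVP//B3LYP-D3(BJ)/def2-SVP in the gas phase. Placed side by side, the barrier in electronic energy above the reactant at its lowest located minimum in the gas phase, always with the saddle point and the minima on both sides as optimised at B3LYP-D3(BJ)/def2-SVP, comes to 21.7 kcal/mol at B3LYP-D3(BJ)/def2-SVP, 16.0 kcal/mol at B3LYP-D3(BJ)/def2-TZVP, 22.8 kcal/mol at ωB97X-D/def2-TZVP and 23.4 kcal/mol at ωB97M-V/def2-TZVP. Set against the geometry's own level, from B3LYP-D3(BJ)/def2-SVP to B3LYP-D3(BJ)/def2-TZVP//B3LYP-D3(BJ)/def2-SVP the barrier, counted from the reactant at its lowest located minimum, falls by 5.7 kcal/mol; both barriers are in electronic energy in the gas phase. For the remaining functional, from B3LYP-D3(BJ)/def2-SVP to ωB97X-D/def2-TZVP//B3LYP-D3(BJ)/def2-SVP the barrier, counted from the reactant at its lowest located minimum, rises by 1.1 kcal/mol; both barriers are in electronic energy in the gas phase.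

Now the far end of the path. The step closes with a -2.5 kcal/mol reaction energy between the minima at the two ends of the path, in electronic energy at ωB97M-V/def2-TZVP//B3LYP-D3(BJ)/def2-SVP in the gas phase. The geometry's own level gives a 6.3 kcal/mol reaction energy between the minima at the two ends of the path, in electronic energy at B3LYP-D3(BJ)/def2-SVP in the gas phase.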